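`CCO[C@H:3]1[CH2:2][CH:6]=[N:7]1`

C2-C3 has to break, C2-C6 and N7-C3 each rise to a double bond, and C6-N7 drops to a single bond, all in the same step. In labelled form the reaction is `CCO[C@H:3]1[CH2:2][CH:6]=[N:7]1>>CCO/[CH:3]=[N:7]/[CH:6]=[CH2:2]`. No pair of atoms that is unconnected in the reactant becomes bonded, and no hydrogen changes its carbon.

The reactant, `CCO[C@H:3]1[CH2:2][CH:6]=[N:7]1`, is a four-membered ring of three carbons and one nitrogen, with one double bond in the ring and an ethoxy group as its single substituent. Going round the ring, C3 is the saturated carbon next to nitrogen: it carries the ethoxy oxygen and one hydrogen, and its two ring neighbours are C2 and N7. With four different neighbours, C3 is a stereocentre, drawn in one definite configuration. C2 is a methylene carbon that stands between C3 and C6. C6 carries one hydrogen and is the carbon end of the ring's carbon-nitrogen double bond, and N7, its partner in that double bond, carries no hydrogen. The ethoxy group is attached to C3 through its oxygen, next to the ring nitrogen, and none of its own bonds is among those that change.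

The product, `[CH2:2]=[CH:6]/[N:7]=[CH:3]/OCC`, has no ring. Its heavy-atom backbone runs from C3 through N7 and C6 to C2, with the N7-C6 single bond in the middle of the chain between two double bonds. The ethoxy group stays on C3, together with that carbon's hydrogen, which places the oxygen at one end of the chain. C3 now has three neighbours and is no longer a stereocentre. C6 keeps its one hydrogen, and C2 keeps its two hydrogens as the methylene group at the far end of the chain.

As drawn, this reaction is a four-electron ring opening of a 1-azetine; a card of that class is counted over 46 such reactions that we have computed ourselves, each with a path that joins its two ends; all of them are computed here along the path that forms the new carbon-nitrogen double bond in the (E) form, and start from a 1-azetine with a group at position 4, the saturated carbon on nitrogen. A barrier counts from the minimum at the reactant end of the path; all energies are electronic, at ωB97M-V/def2-TZVP//B3LYP-D3(BJ)/def2-SVP in the gas phase. The card's barriers have a median of 30.6 kcal/mol; eight of ten lie between 26.7 kcal/mol and 34.4 kcal/mol. The card's test on itself: each member is left out in turn and given the median of the others; the mean absolute error is 2.3 kcal/mol, and 59% of the estimates lie within two kcal/mol. This reaction's own estimate, made without it, is 30.6 kcal/mol. Its calculated barrier is 22.1 kcal/mol. This barrier lies under the lower end of the span in which eight of ten of the card's barriers lie. The estimate came out 8.5 kcal/mol too high, a miss larger than the card's mean error of 2.3 kcal/mol. At the saddle point, for C2-C3 the card's middle eight tenths run from 2.06 Å to 2.11 Å, the card's estimate is 2.09 Å, the calculated length 2.04 Å. Judged by how far the bond changes have come, the transition state is central.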